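`Br[c:9]1o[cH:3][cH:1][cH:4]1.N#C/[CH:2]=[CH:7]\C#N`

Six atoms carry every change in this step, and at the saddle point they close into a ring of six: C9, C4, C1 and C3 from the bromofuran `Br[c:9]1o[cH:3][cH:1][cH:4]1`, C2 and C7 from the dinitrile `N#C/[CH:2]=[CH:7]\C#N`. What has to happen can be read from the drawings. C9-C2 forms and C3-C7 forms. C9-C4 drops to a single bond, and C1-C3 drops to a single bond. C4-C1 rises to a double bond, while C2-C7 drops to a single bond. C9 bears the bromine, C3 a hydrogen, and both are bonded to the ring oxygen, which ends as the bridge of the bicyclic product `N#C[C@@H]1[C@@H]2C=C[C@@](Br)(O2)[C@@H]1C#N`. The arrangement at the saddle point is endo.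

So much for the drawings. How high is the barrier, and on which side does the energy balance lie? An energy means nothing until its terms are fixed: the level is B3LYP-D3(BJ)/def2-SVP in the gas phase and the energies are given in electronic energy, unless something else is named; a barrier is counted from the separated molecules. On the geometry's own terms the step has a 12.9 kcal/mol barrier in electronic energy above the separated molecules at B3LYP-D3(BJ)/def2-SVP in the gas phase. The balance between the two sides is a -9.9 kcal/mol reaction energy in electronic energy between the separate, relaxed molecules of the two sides at B3LYP-D3(BJ)/def2-SVP in the gas phase.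

A sceptic now asks how far that number belongs to the molecule and how far to the level. The saddle point and the minima stay as optimised, and each further level is a single point on them. What comes out with the same functional and basis set when the D3 term is left off? The answer is a 22.9 kcal/mol barrier in electronic energy above the separated molecules at B3LYP/def2-SVP//B3LYP-D3(BJ)/def2-SVP in the gas phase, and set against B3LYP-D3(BJ)/def2-SVP, B3LYP/def2-SVP//B3LYP-D3(BJ)/def2-SVP raises the barrier, counted from the separated molecules, by 10.0 kcal/mol, both in electronic energy in the gas phase. Beside it stands a -0.1 kcal/mol reaction energy in electronic energy between the separate, relaxed molecules of the two sides at B3LYP/def2-SVP//B3LYP-D3(BJ)/def2-SVP in the gas phase.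

What does another level with the same basis set say? There the calculation finds a 14.5 kcal/mol barrier in electronic energy above the separated molecules at ωB97X-D/def2-SVP//B3LYP-D3(BJ)/def2-SVP in the gas phase. In terms of the difference, set against B3LYP-D3(BJ)/def2-SVP, ωB97X-D/def2-SVP//B3LYP-D3(BJ)/def2-SVP raises the barrier, counted from the separated molecules, by 1.6 kcal/mol, both in electronic energy in the gas phase. For the two sides this level has a -15.8 kcal/mol reaction energy in electronic energy between the separate, relaxed molecules of the two sides at ωB97X-D/def2-SVP//B3LYP-D3(BJ)/def2-SVP in the gas phase.

Two levels remain, and both come with the other basis set. One of them yields a 15.7 kcal/mol barrier in electronic energy above the separated molecules at M06-2X/def2-TZVP//B3LYP-D3(BJ)/def2-SVP in the gas phase, and set against B3LYP-D3(BJ)/def2-SVP, M06-2X/def2-TZVP//B3LYP-D3(BJ)/def2-SVP raises the barrier, counted from the separated molecules, by 2.8 kcal/mol, both in electronic energy in the gas phase. Its energy balance is a -12.2 kcal/mol reaction energy in electronic energy between the separate, relaxed molecules of the two sides at M06-2X/def2-TZVP//B3LYP-D3(BJ)/def2-SVP in the gas phase.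

And the final level? Its single points return an 11.3 kcal/mol barrier in electronic energy above the separated molecules at PBE0-D3(BJ)/def2-TZVP//B3LYP-D3(BJ)/def2-SVP in the gas phase. Alongside this barrier comes a -15.9 kcal/mol reaction energy in electronic energy between the separate, relaxed molecules of the two sides at PBE0-D3(BJ)/def2-TZVP//B3LYP-D3(BJ)/def2-SVP in the gas phase. As for the difference in the barrier, set against B3LYP-D3(BJ)/def2-SVP, PBE0-D3(BJ)/def2-TZVP//B3LYP-D3(BJ)/def2-SVP lowers the barrier, counted from the separated molecules, by 1.5 kcal/mol, both in electronic energy in the gas phase.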